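In `CC(C)C[CH2:4][C:2][O:7]C>>CC(C)C/[CH:4]=[CH:2]/[O:7]C` H4-C2 forms and H4-C4 breaks. As drawn, from left to right, this step is a 1,2-shift of hydrogen in a singlet carbene. The reactant is a methoxy carbene: C2 is bonded to two atoms, the methoxy oxygen O7 and the methylene carbon C4, and it carries no hydrogen. C4 holds H4, a second hydrogen and an isobutyl group, joined through that group's methylene end; the chain runs on to a carbon bearing two methyl groups. The product is an enol ether with its methoxy group on the alkene carbon C2. H4 passes from C4 to C2. On the product side C2 bears O7, the former H4 and C4, and C4 bears one hydrogen and the isobutyl group. The C4-C2 bond, single in the reactant, rises to a double bond in the product. As drawn, O7 and the isobutyl group stand trans across C4-C2. Both levels are run on one set of geometries, from B3LYP-D3(BJ)/def2-SVP; reaction energies are differences between the reactant and the product, each at its lowest located minimum; electronic energies in the gas phase are used throughout. At B3LYP-D3(BJ)/def2-SVP this step's reaction energy is -51.3 kcal/mol; at B3LYP-D3(BJ)/def2-TZVP it is -49.7 kcal/mol, a shift of +1.6 kcal/mol. In this class, with 117 steps counted, the median shift is +1.5 kcal/mol and eight of ten fall between +0.7 kcal/mol and +2.2 kcal/mol; this step is among those counted and lies inside that span. As to a further step of the class, the reaction energy at B3LYP-D3(BJ)/def2-TZVP is estimated as the one at B3LYP-D3(BJ)/def2-SVP plus 1.5 kcal/mol; 0.8 kcal/mol is the margin (how far that span reaches from its median); the margin tells how well the one level can stand in for the other in this class, not how accurate either is. On this step: -51.3 kcal/mol plus 1.5 kcal/mol gives -49.8 kcal/mol, against -49.7 kcal/mol at B3LYP-D3(BJ)/def2-TZVP, 0.1 kcal/mol away, inside the margin.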